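Question: what does "the barrier" mean for the cycloaddition `C=C/C=C/[c:9]1o[cH:3][cH:2][cH:4]1.N#C/[CH:5]=[CH:8]/Cl>>C=C/C=C/[C@:9]12O[C@H:3]([CH:2]=[CH:4]1)[C@@H:5](C#N)[C@@H:8]2Cl`, and which numbers can stand under that name?

Answer. The bonds change within a ring of six atoms at the transition state, made up of C9, C4, C2 and C3 of the furan `C=C/C=C/[c:9]1[cH:4][cH:2][cH:3]o1` and of C5 and C8 of the alkene `N#C/[CH:5]=[CH:8]/Cl`; its shape is exo. C9 bears the butadienyl chain, C5 the cyano group and C8 the chlorine. Two bonds form: C9-C8 forms, and C3-C5 forms. Inside the furan, C9-C4 drops to a single bond and C2-C3 drops to a single bond, while C4-C2 rises to a double bond. In the alkene, C8-C5 drops to a single bond. The product `C=C/C=C/[C@@:9]12[CH:4]=[CH:2][C@@H:3](O1)[C@@H:5](C#N)[C@@H:8]2Cl` carries an oxygen bridge between C9 and C3.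

All of this belongs to one saddle point. How high does it lie, from where is the height counted, and what do other levels of theory make of the same geometries?

A convention comes before any value: energies are given in electronic energy at ωB97M-V/def2-TZVP//B3LYP-D3(BJ)/def2-SVP in the gas phase, unless something else is named, and a barrier is counted from the separated molecules. Under that convention the computed result is a 20.5 kcal/mol barrier in electronic energy above the separated molecules at ωB97M-V/def2-TZVP//B3LYP-D3(BJ)/def2-SVP in the gas phase.

Now the starting point of the count. The two partners can meet in a complex ahead of the saddle point, and this complex is a zero of its own. Counted from it, the calculation finds a 26.8 kcal/mol barrier in electronic energy above the complex of the two partners at ωB97M-V/def2-TZVP//B3LYP-D3(BJ)/def2-SVP in the gas phase. How far apart do the two zeros lie? In the calculation, counted from the complex of the two partners the barrier in electronic energy at B3LYP-D3(BJ)/def2-SVP in the gas phase is 8.0 kcal/mol higher than counted from the separated molecules. One caution: in a basis of this size each partner borrows the other's basis functions once the two are close, which lowers the complex and the transition state by a few kcal/mol against the separated molecules (basis-set superposition).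

Next the level of theory, with the structures kept as they are. Side by side, on the geometries optimised at B3LYP-D3(BJ)/def2-SVP, the saddle point's and those of the minima on both sides, the barrier in electronic energy above the separated molecules in the gas phase comes to 20.0 kcal/mol at B3LYP-D3(BJ)/def2-SVP, 18.8 kcal/mol at B3LYP-D3(BJ)/6-31G(d), 23.6 kcal/mol at B3LYP-D3(BJ)/def2-TZVP, 22.2 kcal/mol at M06-2X/def2-TZVP and 20.5 kcal/mol at ωB97M-V/def2-TZVP. The same values can also be quoted as shifts. For one of them, going from B3LYP-D3(BJ)/def2-SVP to B3LYP-D3(BJ)/6-31G(d)//B3LYP-D3(BJ)/def2-SVP, in electronic energy in the gas phase, lowers the barrier, counted from the separated molecules, by 1.2 kcal/mol. For the next, going from B3LYP-D3(BJ)/def2-SVP to B3LYP-D3(BJ)/def2-TZVP//B3LYP-D3(BJ)/def2-SVP, in electronic energy in the gas phase, raises the barrier, counted from the separated molecules, by 3.6 kcal/mol. For a further one, going from B3LYP-D3(BJ)/def2-SVP to M06-2X/def2-TZVP//B3LYP-D3(BJ)/def2-SVP, in electronic energy in the gas phase, raises the barrier, counted from the separated molecules, by 2.2 kcal/mol.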